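The forecaster had only the drawn structures, the bonds that change, and the level and medium for which numbers were wanted. It had no geometry, no energy and no bond order from any calculation.

What do the drawings show? The whole step is `c1csc(/[CH:9]=[CH:1]/[CH:7]=[CH2:6])c1.C[N:4]=[O:2]>>C[N:4]1[C@@H:9](c2cccs2)[CH:1]=[CH:7][CH2:6][O:2]1`, and partner A is `[CH2:6]=[CH:7]/[CH:1]=[CH:9]/c1cccs1`, which bears C1, C6, C7 and C9, and partner B is `C[N:4]=[O:2]`, which bears O2 and N4. In partner A a thienyl ring is attached to C9, and the chain runs from C9 through C1 and C7 to the methylene end C6. In partner B a methyl group is attached to N4, which is doubly bonded to O2. C9-N4 forms and C6-O2 forms. C1-C7 rises to a double bond, while C9-C1 drops to a single bond, C7-C6 drops to a single bond and N4-O2 drops to a single bond. The product `CN1OCC=C[C@@H]1c1cccs1` has a new ring of six atoms with the thienyl group on the carbon next to nitrogen. The path treated is the exo one.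

How did the forecast get from there to its guesses? The forecaster reasoned that the thienyl group would push up the filled frontier orbital of the diene and enlarge its weight at C6. It thought that the nitroso group would take up electrons readily, so that the barrier should come out low. The forecaster argued that the thienyl group could steady a partial positive charge on C9, so that C9-N4 should still be long at the saddle point. C6-O2 was expected to be the shorter of the two contacts. The forecaster also assumed a large release of energy, since two sigma bonds would replace two pi bonds. From this it inferred that the transition state should lie early.

Where do the two new contacts stand at the saddle point? The reacting atoms form a ring of six atoms there. On the nitrogen side the optimised structure has a C9-N4 distance of 2.05 Å at the transition state, and the forecast of 2.35 Å for C9-N4 was 0.30 Å too long. On the oxygen side the same structure has a C6-O2 distance of 1.99 Å. For this bond, the forecast of 2.05 Å for C6-O2 was 0.06 Å too long, which counts as a hit.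

How much must each molecule be bent, and what comes back? A convention is needed before any energy: the level is ωB97M-V/def2-TZVP//B3LYP-D3(BJ)/def2-SVP in the gas phase and the energies are given in electronic energy, unless something else is named; a barrier is counted from the separated molecules. In the split of the barrier, the 26.9 kcal/mol of electronic energy to distort partner A, the 4.7 kcal/mol of electronic energy to distort partner B and the electronic interaction energy of -17.7 kcal/mol between them add up to the barrier of 13.9 kcal/mol in electronic energy above the separated molecules at B3LYP-D3(BJ)/def2-SVP in the gas phase.

Does a surrounding medium matter for the climb? In the calculation, going from the gas phase to the SMD (solvation model based on density) continuum model of acetonitrile at B3LYP-D3(BJ)/def2-SVP, in electronic energy, moves the barrier, counted from the separated molecules, by 0.4 kcal/mol, which counts as about the same.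

How high is the barrier itself? Across the methods, on the geometries optimised at B3LYP-D3(BJ)/def2-SVP, the saddle point's and those of the minima on both sides, the barrier in electronic energy above the separated molecules in the gas phase comes to 13.9 kcal/mol at B3LYP-D3(BJ)/def2-SVP, 17.8 kcal/mol at B3LYP-D3(BJ)/def2-TZVP, 18.7 kcal/mol at M06-2X/6-31G(d), 19.0 kcal/mol at ωB97X-D/def2-SVP and 22.2 kcal/mol at ωB97M-V/def2-TZVP. The blind forecast of 11.0 kcal/mol for the barrier in electronic energy above the separated molecules at ωB97M-V/def2-TZVP//B3LYP-D3(BJ)/def2-SVP in the gas phase was 11.2 kcal/mol too low.

What lies on the far side? The product end is reached with a reaction energy in electronic energy between the separate, relaxed molecules of the two sides at ωB97M-V/def2-TZVP//B3LYP-D3(BJ)/def2-SVP in the gas phase that comes to -32.6 kcal/mol.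

How far along are the bonds at the top? For what comes next, charges are IAO charges and bond orders are Wiberg bond orders in the IAO basis, at B3LYP-D3(BJ)/def2-SVP. By this count C9-N4 has made 43% of its change in bond order at the transition state, and C6-O2 has made 44% of its change in bond order. The course of the changes has a synchronicity of 0.99 at the transition state. On the place of the saddle point along the path, the blind forecast that the transition state would be early does not hold: this is a central transition state.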